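`C=C[C:4]#[N+:9][O-:3].O=C/[CH:1]=[CH:5]/C(F)(F)F`

Two bonds have to be made: C4-C5 forms and O3-C1 forms. The partners are `C=C[C:4]#[N+:9][O-:3]`, whose carbon C4 and oxygen O3 flank the nitrogen N9, and `O=C/[CH:1]=[CH:5]/C(F)(F)F`, whose alkene carbon C1 bears the aldehyde group and whose C5 bears the trifluoromethyl group. In the drawn product `C=C[C:4]1=[N:9][O:3][C@@H:1](C=O)[C@@H:5]1C(F)(F)F` the triple bond C4-N9 drops to a double bond and the alkene bond C5-C1 drops to a single bond. At the saddle point the reacting atoms form a ring of five atoms, with the aldehyde carbonyl group s-cis to the alkene bond C5-C1. How high is the barrier of this ring closure, and what does that word mean once the kind of energy and the starting point of the count are varied? A convention comes before any value: the level is ωB97M-V/def2-TZVP//B3LYP-D3(BJ)/def2-SVP in the gas phase and the energies are given in electronic energy, unless something else is named; a barrier is counted from the separated molecules. Under it the calculation finds a 10.1 kcal/mol barrier in electronic energy above the separated molecules at ωB97M-V/def2-TZVP//B3LYP-D3(BJ)/def2-SVP in the gas phase. With the vibrational ground state included, the same saddle point shows an 11.1 kcal/mol barrier in electronic energy with zero-point energy above the separated molecules at ωB97M-V/def2-TZVP//B3LYP-D3(BJ)/def2-SVP in the gas phase. The thermal step comes next, and going from electronic energy to enthalpy at B3LYP-D3(BJ)/def2-SVP in the gas phase moves the barrier, counted from the separated molecules, by 0.4 kcal/mol, which counts as about the same. The harmonic free energy is another matter: going from electronic energy to free energy (harmonic, 1 atm) at B3LYP-D3(BJ)/def2-SVP in the gas phase raises the barrier, counted from the separated molecules, by 13.7 kcal/mol. At the level of the convention this kind of energy yields a 23.9 kcal/mol barrier in free energy (harmonic, 1 atm) above the separated molecules at ωB97M-V/def2-TZVP//B3LYP-D3(BJ)/def2-SVP in the gas phase. Soft vibrations can be handled differently. In the treatment after Grimme the entropy of every vibration is interpolated between a harmonic oscillator and a free rotor, leaning toward the rotor as the vibration softens, while zero-point energy and enthalpy remain harmonic. With it the computed value is a 24.7 kcal/mol barrier in free energy (low modes after Grimme, 1 atm) above the separated molecules at ωB97M-V/def2-TZVP//B3LYP-D3(BJ)/def2-SVP in the gas phase. Changing the standard state as well leads to a 22.8 kcal/mol barrier in free energy (low modes after Grimme, 1 M) above the separated molecules at ωB97M-V/def2-TZVP//B3LYP-D3(BJ)/def2-SVP in the gas phase. From where is the count taken? The two molecules also form a complex, which is a starting point of its own. Counted from there, the optimised structures yield a 15.5 kcal/mol barrier in electronic energy above the complex of the two partners at ωB97M-V/def2-TZVP//B3LYP-D3(BJ)/def2-SVP in the gas phase. With the soft-mode treatment the complex as zero gives a 17.3 kcal/mol barrier in free energy (low modes after Grimme, 1 M) above the complex of the two partners at ωB97M-V/def2-TZVP//B3LYP-D3(BJ)/def2-SVP in the gas phase. How far apart do the two zeros lie at the level of the geometries? There, counted from the complex of the two partners the barrier in electronic energy at B3LYP-D3(BJ)/def2-SVP in the gas phase is 7.8 kcal/mol higher than counted from the separated molecules. The depth of the complex is no sharp number here: in a double-zeta basis close partners borrow each other's basis functions, and that lowers both the complex and the transition state by a few kcal/mol against the separated molecules.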